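On seeing `c1c(cc(/[CH:10]=[N:1]\c2ccc(F)cc2)c(c1)O)C1CCC(CC1)=C.[C:9]([C@@H]1CCC[N:11]1/[CH:3]=[CH:8]\C)([OH:7])=O>>Oc1c(cc(C2CCC(CC2)=C)cc1)[C@H:10]([C@@H:8](C)/[CH:3]=[N+:11]1\CCC[C@H]1[C:9]([O-:7])=O)[NH:1]c1ccc(cc1)F`, the forecaster pictured a cyclic, organised arrangement in which the acid would neutralise the charge developing on N1.

As drawn, the step is an addition of a proline enamine to an imine.

Now read the drawing with me. In the reactants C10 is doubly bonded to N1, C8 is doubly bonded to C3, and N11 is bonded to C3. H7 is bonded to O7 of the carboxylic acid. Across the arrow you can see two bonds form, C10-C8 and N1-H7, while H7-O7 breaks. C3-C8 and C10-N1 each drop to a single bond, and N11-C3 becomes double. The product shows a positive N11 and a negative O7.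

What would you make of that, seeing only these structures? The forecaster argued that the charged product would have no outside support, so charge separation should stay limited at the transition state. It reasoned that this called for a fairly advanced C10-C8 bond. The proton should move in concert to keep charges low. The forecaster pictured H7 in flight with H7-O7 clearly stretched. The handover to N1 should be incomplete at that point. N1 was thought to be a good base once C10 began to pyramidalise.

And the height of the barrier? The forecaster reasoned that the electronic energy alone should stay low because the two partners should be strongly bound to each other. It assumed that joining two molecules would add a free-energy cost.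

Now for the calculation, and first you need the setting: gas-phase free energy (298 K and 1 atm, low modes treated after Grimme), with barriers counted from the separated molecules, save where noted. A neural network potential named OrbMol v2 gave both geometries and energies.

How high is the climb, then? The calculation arrives at a 22.4 kcal/mol barrier. The blind forecast of 19.0 kcal/mol for the barrier lay 3.4 kcal/mol too low. The path started from one starting conformer.

What of the product side? The step carries a 6.9 kcal/mol reaction energy between the isolated, relaxed molecules of the two sides.

Now look inside the saddle point. The bond orders are of Wiberg's kind, from GFN2-xTB. In the enamine part you find a C3-C8 bond order of 1.42 at the saddle point and an N11-C3 bond order of 1.38. The imine part has a C10-N1 bond order of 1.40, and the acid group has an O7-C9 bond order of 1.40.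

What about the new carbon-carbon bond? It carries a C10-C8 bond order of 0.30. Set its two lengths side by side: the product has C10-C8 of length 1.56 Å in the path's last minimum, and the saddle point has a C10-C8 separation of 2.25 Å in the transition state. The guess of 2.05 Å for C10-C8 came out 0.20 Å too short.

Now the proton. N1-H7 shows an N1-H7 bond order of 0.77 with N1-H7 measuring 1.06 Å at the saddle point. In the product you read an N1-H7 distance of 1.02 Å in the path's last minimum.

And the bond to O7? H7-O7 carries an H7-O7 bond order of 0.12 at the saddle. The reactant has H7-O7 of length 0.99 Å at the path's reactant end, and the saddle point has an H7-O7 length of 1.56 Å in the transition structure. The forecast of 1.15 Å for H7-O7 turned out 0.41 Å too short. The potential imitates ωB97M-V in def2-TZVPD. To agree with DFT on similar steps, the energy of the saddle point was lowered by three tenths of a kcal/mol.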